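Which bonds change when this nitrile imine meets this alkyne, and how high is the barrier?

Begin with the reaction as drawn: `[CH:2]#[N+:9][NH-:4].Brc1ccc(C[C:5]#[CH:1])cc1>>Brc1ccc(C[c:5]2[cH:2][n:9][nH:4][cH:1]2)cc1`.

The step drawn here, read from left to right, is a 1,3-dipolar cycloaddition of a nitrile imine to an alkyne.

The nitrile imine is a chain of three heavy atoms. C2, at one end, carries one hydrogen and is triple-bonded to N9, which bears the formal positive charge. N4, at the other end, carries one hydrogen and the formal negative charge. The alkyne has its triple bond between C1 and C5. C1 is the terminal carbon, with one hydrogen, and C5 carries a methylene group that links it to a benzene ring with a bromine para to that link.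

Two bonds form in this step. C2-C5 joins the carbon end of the nitrile imine to the substituted alkyne carbon, and N4-C1 joins the nitrogen end to the terminal carbon. C2-N9 and C5-C1, each triple on the left, are each double on the right. The product has a five-membered ring of C5, C2, N9, N4 and C1, and it carries no formal charges.

The structures are the gas-phase ones throughout, and a solvent model is laid on them in single-point calculations; the level is B3LYP-D3(BJ)/def2-SVP throughout, and the kind of energy is electronic; every barrier is taken from the separated molecules.

This step's barrier stands at 5.8 kcal/mol in the gas phase and at 7.4 kcal/mol in a conductor-like polarizable continuum model of toluene; the shift with the change of medium is +1.6 kcal/mol.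

Looking at all 341 counted steps of this class, the shift of the barrier has +1.2 kcal/mol as its median and +0.8 kcal/mol to +1.7 kcal/mol as the span of eight in ten; this step, itself counted, lies within that span.

Where a further step of this class comes in, its barrier in the gas phase plus 1.2 kcal/mol stands for the one in the conductor-like model of toluene; the margin that goes with the estimate is 0.5 kcal/mol (so far does the span reach from its median); that margin is on the change of medium alone.

This step's barrier by the rule is 5.8 kcal/mol plus 1.2 kcal/mol, which is 7.0 kcal/mol, beside 7.4 kcal/mol computed in the conductor-like model of toluene, and that leaves 0.4 kcal/mol, inside the margin; with nothing added the gap would be 1.6 kcal/mol.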